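Notes on this step: `COc1cccc([C:5]2=[C:7](Cl)[CH2:8][O:9][C:4](=O)[CH2:3]2)c1>>COc1cccc([C:5]([C:7](Cl)=[CH2:8])=[CH2:3])c1.O=[C:4]=[O:9]`. Bonds to break: C3-C4 and C8-O9. Bonds to make between atoms not yet joined: none, as drawn. What gets made instead is double bonds on connections that already exist. C3-C5 rises to a double bond, C7-C8 rises to a double bond, O9-C4 rises to a double bond, and C5-C7 drops to a single bond. As drawn, from left to right, this step is a retro-hetero-Diels-Alder loss of carbon dioxide from a 3,6-dihydro-2-pyranone to a diene.

Reading the reactant atom by atom, so I can redraw it from memory. The ring is six-membered. Walking round it: C3 is a methylene carbon between C5 and C4. C4 is the carbonyl carbon, with the carbonyl oxygen outside the ring and O9 in it. O9 connects on to C8, another methylene carbon. C8 is bonded to C7, which carries the chlorine. C7 is double-bonded to C5, and C5 carries the benzene ring with the methoxy group. Cutting C3-C4 and C8-O9 splits this ring into two parts. C4, O9 and the carbonyl oxygen make up the carbon dioxide. C3, C5, C7 and C8 stay in one chain of four carbons, the diene, with the chlorine still on C7, the benzene ring still on C5, and C3 and C8 as its two methylene ends.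

Now to the path. Barriers are counted from the minimum at the reactant end of the path; unless something else is named they are given in electronic energy, in the gas phase, at B3LYP-D3(BJ)/def2-SVP. The bond orders are of Wiberg's kind, in the IAO basis.

Keep an eye on C3-C4 and C8-O9 along the path. 4% into the stretch of the path in which the bonds change, the electronic energy at B3LYP-D3(BJ)/def2-SVP in the gas phase stands at 14.3 kcal/mol above the minimum at the reactant end of the path; C3-C4 is 1.53 Å long (bond order 0.94), C8-O9 is 1.63 Å long (0.83).

Do the two bonds change together or one after the other? Along the path C8-O9 changes before C3-C4. C8-O9 reaches half of its change at 38% of the stretch of the path in which the bonds change; C3-C4 reaches half of its change at 63% of that stretch. The path runs in one stage.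

Where does the transition state lie? The transition state comes at 52% of the stretch of the path in which the bonds change. Judged by how far the bond changes have come, the transition state is central.

And how high does it stand? The calculation gives a 38.9 kcal/mol barrier in electronic energy above the minimum at the reactant end of the path at B3LYP-D3(BJ)/def2-SVP in the gas phase. Beside it stands a 45.3 kcal/mol barrier in electronic energy above the minimum at the reactant end of the path at ωB97M-V/def2-TZVP//B3LYP-D3(BJ)/def2-SVP in the gas phase.

Which of C3-C4 and C8-O9 has come further at the transition state? C8-O9 is further along than C3-C4 at the transition state.

Back to C3-C4 and C8-O9 once more. 73% into the stretch of the path in which the bonds change, the electronic energy at B3LYP-D3(BJ)/def2-SVP in the gas phase stands at 32.6 kcal/mol above the minimum at the reactant end of the path; C3-C4 is 1.98 Å long (bond order 0.33), C8-O9 is 2.40 Å long (0.07).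

The point at 73% of that stretch is not the path's end: its energy stands 34.2 kcal/mol above the minimum at the product end of the path. The step has a reaction energy in electronic energy between the minima at the two ends of the path at B3LYP-D3(BJ)/def2-SVP in the gas phase that comes to -1.6 kcal/mol.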